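Question: which bonds change in this step between its named atoms, and what barrier does the calculation give it? The reactant `C[CH:7](C)[C:9](C)(C)[N+:8](C)(C)[O-:5]` is a single molecule, an amine oxide. N8 carries two methyl groups, O5 and C9, and bears the formal positive charge, while O5 is bonded to N8 alone and bears the formal negative charge. C9, next to N8, carries two methyl groups and is also bonded to C7. C7, next to C9, carries two methyl groups and H7, its one hydrogen. The whole reaction as drawn is `C[CH:7](C)[C:9](C)(C)[N+:8](C)(C)[O-:5]>>C[C:7](C)=[C:9](C)C.C[N:8](C)[OH:5]`. As drawn, from left to right, this step is a Cope elimination.

The atoms that take part lie along the chain H7, C7, C9, N8, O5, and the two ends of this chain, H7 and O5, are the atoms that become bonded. The H7-O5 bond forms. The H7-C7 bond breaks, and the C9-N8 bond breaks. The C7-C9 bond rises to a double bond. N8 and O5 stay bonded to each other, and every methyl group stays on the atom that carries it in the reactant. One molecule gives two: the alkene `C[C:7](C)=[C:9](C)C`, whose new double bond joins C7 and C9, each now bearing two methyl groups and nothing else; and the hydroxylamine `C[N:8](C)[OH:5]`, whose new oxygen-hydrogen bond puts H7 on O5, with N8 and O5 now free of formal charge.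

Gas phase, electronic energies, barriers from the reactant at its lowest located minimum; the geometries come from B3LYP-D3(BJ)/def2-SVP. This step's barrier reads 25.8 kcal/mol at M06-2X/def2-TZVP and 24.5 kcal/mol at ωB97M-V/def2-TZVP, a move by -1.3 kcal/mol. Its class, 58 steps computed alike, has a median of -0.7 kcal/mol for that change, with eight of ten from -1.0 kcal/mol to 0.0 kcal/mol: this step lies under the lower end of that span. What to allow for on a next step of this class computed alike: 0.7 kcal/mol around the barrier at M06-2X/def2-TZVP with the class's median added, as in eight of ten or more of these steps. On this step itself 25.8 kcal/mol with the median added gives 25.1 kcal/mol, 0.6 kcal/mol from the 24.5 kcal/mol at ωB97M-V/def2-TZVP: within that allowance.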